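Read the groups on the reacting atoms straight off the drawing: `[CH2:2]=[O+:6][O-:3].CC(=O)N(C)[CH:1]=[CH2:8]>>CC(=O)N(C)[C@@H:1]1[CH2:2][O:6][O:3][CH2:8]1`. As drawn, from left to right, this step is a 1,3-dipolar cycloaddition of a carbonyl oxide to an alkene. What sits at C1? You see one hydrogen and an amide nitrogen, and that nitrogen also bears a methyl group and an acetyl group. C8, the other alkene carbon, is a methylene end, and the molecule as a whole is an acetamide whose nitrogen carries a methyl group and a vinyl group. And the molecule on the left? That is formaldehyde oxide: C2 is a methylene end as well, double-bonded to O6, which carries the formal positive charge, while the terminal oxygen O3 carries the formal negative charge. Which bonds are new on the product side? C2-C1 forms, and O3-C8 forms. What is gone? The double bonds: C2-O6 drops to a single bond, and C1-C8 drops to a single bond. What do you have on the right, then? The product is a neutral, saturated five-membered ring with two neighbouring oxygens in it. The amide nitrogen stands on C1, which has one hydrogen and, despite the mark in the drawing, is not a stereocentre. Its ring neighbours are the methylene carbons C2 and C8, with C2 bonded to O6 and C8 bonded to O3. A reaction energy is the difference between the separate, relaxed molecules of the two sides; the geometries come from B3LYP-D3(BJ)/def2-SVP and stay the same at both levels; all energies are electronic energies in the gas phase. The reaction energy of this step is -61.6 kcal/mol at B3LYP-D3(BJ)/def2-SVP, -65.0 kcal/mol at ωB97M-V/def2-TZVP: the reaction energy shifts by -3.4 kcal/mol. In this class, with 241 steps counted, the median shift is -4.2 kcal/mol and eight of ten fall between -5.1 kcal/mol and -3.0 kcal/mol; among those counted, this step lies inside that span. For a further step in this class, take 4.2 kcal/mol off the value at B3LYP-D3(BJ)/def2-SVP, and the result estimates its reaction energy at ωB97M-V/def2-TZVP, give or take 1.2 kcal/mol, that span's farthest reach from its median; what the margin covers is the shift's spread among the counted steps, not the error of either level. This step by the rule: -61.6 kcal/mol less 4.2 kcal/mol comes to -65.8 kcal/mol; the value computed at ωB97M-V/def2-TZVP is -65.0 kcal/mol, 0.8 kcal/mol away, inside the margin.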